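Question: how high is the barrier of this ring closure, given that one saddle point can be quoted as several numbers?

Answer: the step as drawn is `CC[C:5]([C-:2](C#N)[N+:6](C1CC1)=[CH2:3])=[O:7]>>CC[C:5]1=[C:2](C#N)[N:6](C2CC2)[CH2:3][O:7]1`. On the left, C3 is a methylene end, doubly bonded to N6. N6 carries a positive formal charge and a cyclopropyl group. Next to N6 stands C2, with a negative formal charge and the cyano group. C2 is joined to C5, a carbonyl carbon that bears the ethyl group and O7. In the open chain, C3 and O7 are linked through N6, C2 and C5. On the right, the formal charges are gone and the product has a five-membered ring holding one nitrogen and one oxygen. C3-O7 forms. N6-C3 drops to a single bond, C5-O7 drops to a single bond, and C2-C5 rises to a double bond. The cyclopropyl group stays on N6, the cyano group on C2 and the ethyl group on C5. As drawn, from left to right, this step is a ring closure of an acyl azomethine ylide to a 4-oxazoline.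

How high is the saddle point between these two ends? From which starting point is its height counted? How far does the number move when the same geometries go to other levels? And where does the step end in energy?

For the energies in this answer, the level is ωB97M-V/def2-TZVP//B3LYP-D3(BJ)/def2-SVP in the gas phase, the energies are given in electronic energy and a barrier is counted from the reactant at its lowest located minimum, unless something else is named. On that footing the calculation arrives at a barrier of 7.5 kcal/mol at ωB97M-V/def2-TZVP//B3LYP-D3(BJ)/def2-SVP in the gas phase, in electronic energy, above the reactant at its lowest located minimum.

The left side holds a single molecule, so the count involves no two partners. The path does have a minimum of its own at the reactant end, and that minimum offers another starting point. Counted from there, the saddle point comes out with a barrier of 7.4 kcal/mol at ωB97M-V/def2-TZVP//B3LYP-D3(BJ)/def2-SVP in the gas phase, in electronic energy, above the minimum at the reactant end of the path.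

The next question is what other levels make of the same geometries. The barrier in electronic energy above the reactant at its lowest located minimum in the gas phase, always with the saddle point and the minima on both sides as optimised at B3LYP-D3(BJ)/def2-SVP, comes to 9.0 kcal/mol at B3LYP-D3(BJ)/def2-SVP, 10.3 kcal/mol at M06-2X/def2-TZVP, 8.3 kcal/mol at ωB97X-D/6-311+G(d,p), 8.4 kcal/mol at ωB97X-D/def2-TZVP and 7.5 kcal/mol at ωB97M-V/def2-TZVP. Three of these values can each be set against the value at the level of the geometries themselves. For the first pair, in electronic energy in the gas phase, the change from B3LYP-D3(BJ)/def2-SVP to M06-2X/def2-TZVP//B3LYP-D3(BJ)/def2-SVP raises the barrier, counted from the reactant at its lowest located minimum, by 1.3 kcal/mol. For the second, in electronic energy in the gas phase, the change from B3LYP-D3(BJ)/def2-SVP to ωB97X-D/6-311+G(d,p)//B3LYP-D3(BJ)/def2-SVP moves the barrier, counted from the reactant at its lowest located minimum, by 0.7 kcal/mol: the two values count as about the same. For the third, in electronic energy in the gas phase, the change from B3LYP-D3(BJ)/def2-SVP to ωB97X-D/def2-TZVP//B3LYP-D3(BJ)/def2-SVP moves the barrier, counted from the reactant at its lowest located minimum, by 0.6 kcal/mol: the two values count as about the same.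

There remains the energy of the ring product `CCC1=C(C#N)N(C2CC2)CO1` against the open reactant. The step has a reaction energy of -3.4 kcal/mol at B3LYP-D3(BJ)/def2-SVP in the gas phase, in electronic energy, between the minima at the two ends of the path. The ring closure has a reaction energy of -9.3 kcal/mol at ωB97M-V/def2-TZVP//B3LYP-D3(BJ)/def2-SVP in the gas phase, in electronic energy, between the minima at the two ends of the path.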